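`CS[C:10]1=[CH:9][C@@H:11]2[O:8][C:7](=O)[C@@:3]1(Cl)[CH:2]=[CH:5]2>>O=[C:7]=[O:8].CS[c:10]1[c:3](Cl)[cH:2][cH:5][cH:11][cH:9]1`

`CC(C)(C)[C:10]1=[CH:9][C@@H:11]2[O:8][C:7](=O)[C@@:3]1(Cl)[CH:2]=[CH:5]2>>O=[C:7]=[O:8].CC(C)(C)[c:10]1[c:3](Cl)[cH:2][cH:5][cH:11][cH:9]1`

Read from left to right, both reactions drawn here are of one class: each is a retro-Diels-Alder loss of carbon dioxide from the bicyclic adduct of a 2-pyrone and an alkyne.

The single change between the two structures is the group on C10: the methylthio member bears a methylthio group at that atom, and the tert-butyl member bears a tert-butyl group. Each reactant is a bicyclic lactone with C3 and C11 as bridgeheads. Three two-atom bridges join them: C10 and C9, linked by a double bond; C2 and C5, also linked by a double bond; and the ester unit C7 and O8. C3 carries the chlorine atom, and C7 carries the carbonyl oxygen. In both members two bonds break, C3-C7 and C11-O8, and no new bond forms between separate atoms. O8-C7 rises to a double bond. C3-C2, C3-C10, C5-C11 and C11-C9 gain double-bond character, and the six carbons C3, C2, C5, C11, C9 and C10 end as a benzene ring. The varied group stands on C10, an atom in neither breaking bond but directly bonded to C3, one end of C3-C7. C9 lies between C10 and C11. The products are carbon dioxide, made of C7, O8 and the carbonyl oxygen, and a benzene ring with chlorine on C3 and the varied group on the neighbouring C10.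

No lower barrier is named where the two lie within 1.0 kcal/mol; each structure is the one optimised at B3LYP-D3(BJ)/def2-SVP, whatever the level of its energy; electronic energy and the gas phase apply to every barrier here; the zero of both barriers is the reactant at its lowest located minimum.

At B3LYP-D3(BJ)/def2-SVP the calculation gives 12.6 kcal/mol for the methylthio member and 13.6 kcal/mol for the tert-butyl member; at 1.0 kcal/mol apart the two are too close to call.

The barriers at B3LYP-D3(BJ)/def2-TZVP are 10.8 kcal/mol for the methylthio member and 12.0 kcal/mol for the tert-butyl member, a gap of 1.2 kcal/mol with the methylthio member as the lower.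

The barriers move by -1.8 kcal/mol for the methylthio member and by -1.6 kcal/mol for the tert-butyl member between B3LYP-D3(BJ)/def2-SVP and B3LYP-D3(BJ)/def2-TZVP; the tert-butyl member's barrier less the methylthio member's makes a gap of +1.0 kcal/mol before the change and of +1.2 kcal/mol after, a move of 0.2 kcal/mol.

Taking the counted pairs of the class together, 329 pairs of 247 reactions, a gap moves by 0.2 kcal/mol in the median where a barrier moves by 1.6 kcal/mol (sizes alone), and by 0.3 kcal/mol or less in eight pairs of ten; 129 of the pairs have a gap that is called at B3LYP-D3(BJ)/def2-SVP: at B3LYP-D3(BJ)/def2-TZVP the order is kept in 111 of these, turned round in none and too close to call in 18; this pair is one of those counted.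

Should a further pair of this class come up, the gap at B3LYP-D3(BJ)/def2-SVP carries over to B3LYP-D3(BJ)/def2-TZVP as it is, within 0.3 kcal/mol in eight cases of ten; a barrier by itself moves by 1.6 kcal/mol in the median, at least twice as far as a gap (0.2 kcal/mol); these numbers are on the change of level alone, not on how true either level is.

The gap of this pair moves by 0.2 kcal/mol, which lies within the 0.3 kcal/mol that covers eight cases of ten; too close to call at B3LYP-D3(BJ)/def2-SVP, the pair's order is called at B3LYP-D3(BJ)/def2-TZVP: the methylthio member has the lower barrier.

How often such an estimate holds was counted on some computed cases of the class; for further cases it may hold less often.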